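`NC(=O)[CH:10]=[CH2:7].Fc1ccc([C:2](=[O:9])[O:3][OH:1])cc1`

Start with what hangs where. C10 carries the amide group, and C7 is the bare methylene end of the double bond C7-C10. On the other partner, O1 carries H1 and is joined through O3 to the carbonyl carbon C2, whose other oxygen is O9; a para-fluorophenyl ring sits on C2. The whole step as drawn is `NC(=O)[CH:10]=[CH2:7].Fc1ccc([C:2](=[O:9])[O:3][OH:1])cc1>>NC(=O)[C@H:10]1[CH2:7][O:1]1.Fc1ccc([C:2]([OH:9])=[O:3])cc1`.

As drawn, from left to right, this step is an epoxidation of an alkene by a peracid (the Prilezhaev reaction).

Reading the two sides against each other, C7-O1, C10-O1 and H1-O9 form, while O1-H1 and O1-O3 break. So O1 leaves the peroxy group for the two alkene carbons, and H1 moves over to O9.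

The forecaster argued that O1 takes electron density from the double bond, so the amide-bearing alkene should react sluggishly. The ring fluorine should make the peracid slightly more electrophilic, but that gain should be small beside the effect of the amide. The barrier should therefore sit above that of a simple alkyl-substituted alkene. The forecaster reasoned that H1 would stay largely on O1 while O1-O3 stretched, and that O1-H1 should change before H1-O9. The forecaster reasoned that a sluggish alkene should have a somewhat later transition state, and that it would still be central. One smooth stage was expected, with the proton shift trailing inside it.

Conventions for later me, stated once. Unless something else is named, an energy here is an electronic energy at B3LYP-D3(BJ)/def2-SVP in the gas phase and a barrier is counted from the complex of the two partners. The bond orders are of Wiberg's kind, in the IAO basis and the charges are IAO charges.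

Now the bonds around O1. The point at 26% of the stretch of the path in which the bonds change has an electronic energy at B3LYP-D3(BJ)/def2-SVP in the gas phase of 18.4 kcal/mol above the complex of the two partners, with 2.13 Å for C7-O1 (bond order 0.20), 2.32 Å for C10-O1 (0.15), 1.62 Å for H1-O9 (0.15), 1.01 Å for O1-H1 (0.71), 1.68 Å for O1-O3 (0.72).

Where does the transition state lie? The transition state lies at 43% of the stretch of the path in which the bonds change. The blind forecast that the transition state would be central does not hold: at the transition state the several forming and breaking bonds stand, on average, at 29% of their change in bond order; under 40% counts as early and over 60% as late, so it is early; the per cent of the stretch measures something else, the place on the way.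

How do O1-O3 and C7-O1 stand against H1-O9 at the transition state? At the transition state, H1-O9 is less advanced than O1-O3, and at the transition state, C7-O1 is further along than H1-O9.

How high is the top of the climb? The calculation gives a 30.0 kcal/mol barrier above the complex of the two partners, in electronic energy at ωB97M-V/def2-TZVP//B3LYP-D3(BJ)/def2-SVP in the gas phase. Beside it stands a 21.0 kcal/mol barrier above the complex of the two partners, in electronic energy at B3LYP-D3(BJ)/def2-SVP in the gas phase. The blind forecast of 18.0 kcal/mol for the barrier in electronic energy above the complex of the two partners at B3LYP-D3(BJ)/def2-SVP in the gas phase proved 3.0 kcal/mol too low.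

Do the bonds change together or one after the other? Along the path O1-O3 changes before H1-O9, and along the path C7-O1 changes before O1-H1. O1-O3 is half changed at 45% of the stretch of the path in which the bonds change, and H1-O9 is half changed at 77% of that stretch. Turning to the two bonds at H1, the blind forecast that O1-H1 would change before H1-O9 along the path does not hold: along the path H1-O9 and O1-H1 change together. As for the overall course of the path, the forecast that the path would run in one stage holds: the path runs in one stage.

Now to C10-O1 and H1-O9 again. The point at 100% of the stretch of the path in which the bonds change has an electronic energy at B3LYP-D3(BJ)/def2-SVP in the gas phase of 25.5 kcal/mol below the complex of the two partners, with 1.47 Å for C7-O1 (bond order 0.92), 1.72 Å for C10-O1 (0.79), 1.00 Å for H1-O9 (0.71), 1.60 Å for O1-H1 (0.15), 2.29 Å for O1-O3 (0.03).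

At 100% of that stretch the path is not yet at its end: the energy there lies 32.1 kcal/mol above the minimum at the product end of the path. The calculation closes with a reaction energy that comes to -57.6 kcal/mol between the minima at the two ends of the path, in electronic energy at B3LYP-D3(BJ)/def2-SVP in the gas phase.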